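What sits on the reacting atoms? The drawing is `N#C/[CH:3]=[CH:1]\[CH2:8][O:6][C:7](C(F)(F)F)=[NH:5]>>N#C[C@H:3]([CH:1]=[CH2:8])[NH:5][C:7](C(F)(F)F)=[O:6]`. A cyano group sits on C3, and C3 is doubly bonded to C1. C8 is a methylene end that carries O6. A trifluoromethyl group sits on C7, the carbon between O6 and N5. The step drawn here, read from left to right, is a [3,3]-sigmatropic rearrangement of an allylic imidate to an amide (the Overman type).

Which bonds have to change? N5-C3 forms and O6-C8 breaks. C7-O6 rises to a double bond and N5-C7 drops to a single bond. C8-C1 rises to a double bond and C1-C3 drops to a single bond. At the saddle point the reacting atoms form a ring of six atoms, in a chair.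

What should such a step cost? The forecaster reasoned that the trifluoromethyl group would make N5 less nucleophilic but also weaken the carbon-oxygen bond that has to break. It expected little net rise in the barrier from that group. The forecaster thought the cyano group would stabilise partial negative character at C3. A small cost from its place in the chair should cancel part of that benefit. The forecaster concluded that the barrier should lie a bit under that of a plain allylic imidate.

And the overall energy? The forecaster reasoned that a carbon-oxygen double bond plus a carbon-nitrogen single bond should be worth more than a carbon-nitrogen double bond plus a carbon-oxygen single bond. Losing the conjugation of the cyano group with the alkene should trim that gain. A terminal alkene in the product should trim it further. The forecaster concluded that the step should still run clearly downhill.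

Any number needs a convention: unless something else is named, an energy here is an electronic energy at ωB97M-V/def2-TZVP on geometries from B3LYP-D3(BJ)/def2-SVP in the gas phase and a barrier is counted from the reactant at its lowest located minimum. How high is the climb, then? The calculation gives a 41.9 kcal/mol barrier above the reactant at its lowest located minimum, in electronic energy at ωB97M-V/def2-TZVP//B3LYP-D3(BJ)/def2-SVP in the gas phase. The blind forecast of 26.0 kcal/mol for the barrier in electronic energy above the reactant at its lowest located minimum at ωB97M-V/def2-TZVP//B3LYP-D3(BJ)/def2-SVP in the gas phase turned out 15.9 kcal/mol too low.

Does the starting point matter? The minimum at the reactant end of the path is a starting point of its own, and from there the climb comes to a 41.7 kcal/mol barrier above the minimum at the reactant end of the path, in electronic energy at ωB97M-V/def2-TZVP//B3LYP-D3(BJ)/def2-SVP in the gas phase.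

What do other levels give on the same structures? With the saddle point and the minima on both sides kept as optimised at B3LYP-D3(BJ)/def2-SVP, the barrier in electronic energy above the reactant at its lowest located minimum in the gas phase comes to 36.0 kcal/mol at B3LYP-D3(BJ)/def2-SVP, 39.1 kcal/mol at B3LYP/6-31G(d), 43.3 kcal/mol at M06-2X/6-31G(d), 40.0 kcal/mol at PBE0-D3(BJ)/def2-SVP and 41.9 kcal/mol at ωB97M-V/def2-TZVP. Each can also be set against the level of the geometry. Going from B3LYP-D3(BJ)/def2-SVP to B3LYP/6-31G(d)//B3LYP-D3(BJ)/def2-SVP, in electronic energy in the gas phase, raises the barrier, counted from the reactant at its lowest located minimum, by 3.1 kcal/mol. Next, going from B3LYP-D3(BJ)/def2-SVP to PBE0-D3(BJ)/def2-SVP//B3LYP-D3(BJ)/def2-SVP, in electronic energy in the gas phase, raises the barrier, counted from the reactant at its lowest located minimum, by 4.0 kcal/mol. And going from B3LYP-D3(BJ)/def2-SVP to M06-2X/6-31G(d)//B3LYP-D3(BJ)/def2-SVP, in electronic energy in the gas phase, raises the barrier, counted from the reactant at its lowest located minimum, by 7.3 kcal/mol.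

What of a continuum medium? The barrier, counted from the reactant at its lowest located minimum, moves by 0.5 kcal/mol on the way from the gas phase into a conductor-like polarizable continuum model of toluene, at B3LYP-D3(BJ)/def2-SVP, in electronic energy: the two values count as about the same. The barrier, counted from the reactant at its lowest located minimum, moves by 0.5 kcal/mol on the way from the gas phase into the SMD (solvation model based on density) continuum model of toluene, at B3LYP-D3(BJ)/def2-SVP, in electronic energy: the two values count as about the same. The barrier, counted from the reactant at its lowest located minimum, moves by 0.9 kcal/mol on the way from the gas phase into a conductor-like polarizable continuum model of acetonitrile, at B3LYP-D3(BJ)/def2-SVP, in electronic energy: the two values count as about the same. The barrier, counted from the reactant at its lowest located minimum, falls by 1.3 kcal/mol on the way from the gas phase into the SMD (solvation model based on density) continuum model of acetonitrile, at B3LYP-D3(BJ)/def2-SVP, in electronic energy.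

Where does the step lead? The path has a reaction energy of -11.6 kcal/mol between the minima at the two ends of the path, in electronic energy at ωB97M-V/def2-TZVP//B3LYP-D3(BJ)/def2-SVP in the gas phase. The step carries a reaction energy of -12.8 kcal/mol between the minima at the two ends of the path, in electronic energy at B3LYP-D3(BJ)/def2-SVP in the gas phase. The calculation also has a reaction energy of -11.4 kcal/mol between the reactant and the product, each at its lowest located minimum, in electronic energy at ωB97M-V/def2-TZVP//B3LYP-D3(BJ)/def2-SVP in the gas phase. The blind forecast of -15.0 kcal/mol for the reaction energy in electronic energy between the reactant and the product, each at its lowest located minimum at ωB97M-V/def2-TZVP//B3LYP-D3(BJ)/def2-SVP in the gas phase turned out 3.6 kcal/mol too low.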